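The first thought on seeing these structures would be of a ring closing: `C1CC1[C:2]#[N+:6][O-:5].CC(=O)[C:7]#[CH:1]>>CC(=O)[c:7]1[o:5][n:6][c:2](C2CC2)[cH:1]1`. The step drawn here, read from left to right, is a 1,3-dipolar cycloaddition of a nitrile oxide to an alkyne. Partner A is `[O-:5][N+:6]#[C:2]C1CC1`, which bears C2, O5 and N6, and partner B is `[CH:1]#[C:7]C(C)=O`, which bears C1 and C7.

I read the drawing atom by atom. C2 carries the cyclopropyl ring and is triply bonded to N6. N6 carries O5, and O5 bears the negative charge. C1 is the terminal carbon of the triple bond in partner B. C7 is the inner carbon of that triple bond, and it carries the acetyl group. Two bonds form: C2-C1 and O5-C7. The product holds a five-membered ring, with the acetyl group on C7 and the cyclopropyl ring on C2.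

Now I retrace the forecaster's reasoning, one step at a time. The forecaster reasoned that the acetyl group would pull electron density out of the triple bond. The forecaster argued that the largest orbital coefficient of the alkyne should sit on C1. The forecaster expected the frontier orbitals to overlap best between C2 and C1. So C2-C1 should be the shorter forming bond at the transition state, and O5-C7 should stay longer. Both distances were expected to stay well beyond final bond lengths. The forecaster argued that a strongly exergonic ring formation would make the transition state resemble the reactants. The forecaster concluded that the saddle point would be early. An electron-poor alkyne should bring the barrier down. The forecaster reasoned that lost translational and rotational freedom would add an entropic cost to the free energy barrier. The forecaster inferred one number from those two opposing effects.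

That is the forecast. I turn to the calculation and take one question at a time.

The shape of the path comes first. The path runs in one stage. The saddle point has a single imaginary frequency of 413i cm-1. What moves in that mode? C2-C1 makes up 78% of the stretching of the two forming bonds in the imaginary mode, and O5-C7 makes up 22% of the stretching of the two forming bonds in the imaginary mode.

Now the distances, one contact at a time. The optimised structure has C2-C1 at 2.15 Å at the transition state. The forecast of 2.20 Å for C2-C1 was 0.05 Å too long, which counts as a hit. For the carbon-oxygen contact, the same structure has O5-C7 at 2.45 Å. The forecast of 2.45 Å for O5-C7 was exactly right, which counts as a hit. For scale, I note C2-C1 at 1.43 Å at the product end of the path and O5-C7 at 1.35 Å.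

Distances alone give me no measure of progress, so I switch to bond orders. One definition before I go on: by bond order is meant the Wiberg bond order in the IAO basis, by charge the IAO charge, at B3LYP-D3(BJ)/def2-SVP. The saddle point shows a C2-C1 bond order of 0.28 at the transition state and an O5-C7 bond order of 0.15. Among the bonds already present in the partners, I read an N6-O5 bond order of 1.43, a C2-N6 bond order of 2.10 and a C1-C7 bond order of 2.58.

How far have the forming bonds come? C2-C1 has covered 23% of the way to its product bond order, and O5-C7 has covered 13% of the way to its product bond order. The two forming bonds have made 18% of their change in bond order on average. The blind forecast that the transition state would be early holds: the saddle point is early. I also note a synchronicity of 0.74 at the transition state. Then the sequence. Along the path C2-C1 changes before O5-C7.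

Next I need energies, and I fix their meaning before I use one. Unless the sentence names something else, read every energy as free energy (harmonic, 1 M) at ωB97M-V/def2-TZVP on geometries from B3LYP-D3(BJ)/def2-SVP in the gas phase and every barrier as measured from the separated molecules.

I start with the orbitals of the separated partners. The gap from the HOMO of partner B to the LUMO of partner A at B3LYP-D3(BJ)/def2-SVP, 7.8 eV, is larger than the gap from the HOMO of partner A to the LUMO of partner B at B3LYP-D3(BJ)/def2-SVP, 4.8 eV. Where has charge gone at the saddle point? Partner A has given up 0.06 e of charge at the transition state, and partner B has taken up 0.06 e of charge at the transition state. I check this atom by atom. On O5 I read -0.40 e on O5 at the reactant end of the path and then -0.31 e on O5 at the transition state. On C1 I read -0.16 e on C1 at the reactant end of the path and then -0.22 e on C1 at the transition state.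

Now the cost of reaching that geometry. I split it into the distortion of each partner and the interaction between them. The 14.6 kcal/mol of electronic energy to distort partner A, the 4.8 kcal/mol of electronic energy to distort partner B and the electronic interaction energy of -13.4 kcal/mol between them add up to the barrier of 6.0 kcal/mol in electronic energy above the separated molecules at B3LYP-D3(BJ)/def2-SVP in the gas phase.

Free energy comes next, and I take the whole step before the climb. From start to finish, the calculation gives a -72.0 kcal/mol reaction energy between the separate, relaxed molecules of the two sides, in free energy (harmonic, 1 M) at ωB97M-V/def2-TZVP//B3LYP-D3(BJ)/def2-SVP in the gas phase.

One quantity is left, the one I set out to estimate. The climb comes out as a 21.5 kcal/mol barrier above the separated molecules, in free energy (harmonic, 1 M) at ωB97M-V/def2-TZVP//B3LYP-D3(BJ)/def2-SVP in the gas phase. The blind forecast of 21.0 kcal/mol for the barrier in free energy (harmonic, 1 M) above the separated molecules at ωB97M-V/def2-TZVP//B3LYP-D3(BJ)/def2-SVP in the gas phase was 0.5 kcal/mol too low, which counts as a hit.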